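Let us put on the board what the forecaster could see: the two drawn structures, the list of bonds that change, the method and the medium. It had no energy, no geometry and no bond order from the calculation. The reactant is `C[N:3]1C(=O)[C:6](O)=[CH:5][C:2]1=O`, a five-membered ring in which N3 carries a methyl group and sits between two carbonyl carbons. The product is `C[N:3]1C(=O)[C:6]1(O)[CH:5]=[C:2]=O`, where N3 belongs to a three-membered ring and C2 stands outside any ring. N3-C2 breaks and N3-C6 forms. In the drawing C6-C5 drops to a single bond and C2-C5 rises to a double bond. The hydroxyl group stays on C6 throughout.

Now the reasoning from the drawings alone. The forecaster pictured nitrogen migrating across the three carbons from one end to the other. The forecaster reasoned that a conjugated ring would be traded for a small ring with a carbonyl in it plus a cumulated end. It thought that the hydroxyl group would give up its conjugation once C6 became tetrahedral. The forecaster argued that the electron flow was coherent, but it expected nothing to ease the cost of closing the small ring. A very costly climb was therefore expected. From the costly product side the forecaster inferred that the saddle point would look like the product. The breaking bond should then be stretched a long way, and the forming bond should stand only somewhat above a normal single bond.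

We turn to the geometry of the saddle point, where the reacting atoms form a ring of four atoms. For the new bond, the optimised structure has an N3-C6 distance of 1.79 Å at the transition state, to set beside an N3-C6 distance of 1.49 Å at the product end of the path. The blind forecast of 1.80 Å for N3-C6 at the transition state came out 0.01 Å too long, which counts as a hit. The old bond starts from an N3-C2 distance of 1.43 Å at the reactant end of the path, and the saddle point shows an N3-C2 distance of 2.77 Å at the transition state. On that separation, the forecast of 2.25 Å for N3-C2 came out 0.52 Å too short.

How far along is each bond? A word on bookkeeping: the charges are IAO charges and the bond orders are of Wiberg's kind, in the IAO basis, at B3LYP-D3(BJ)/def2-SVP. By that count N3-C2 stands at 97% of its change in bond order at the transition state, and N3-C6 stands at 63% of its change in bond order. Across the pair, the two forming and breaking bonds have made 80% of their change in bond order on average. As to where the saddle point lies on the path, the blind forecast that the transition state would be late holds: the transition state is late.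

What remains is the height. The convention for our energies: unless something else is named, an energy here is an electronic energy at ωB97M-V/def2-TZVP on geometries from B3LYP-D3(BJ)/def2-SVP in the gas phase, and a barrier is counted from the minimum at the reactant end of the path. The two ends of the path are separated by a reaction energy in electronic energy between the minima at the two ends of the path at ωB97M-V/def2-TZVP//B3LYP-D3(BJ)/def2-SVP in the gas phase that comes to 69.2 kcal/mol. For the climb itself the calculation gives a barrier in electronic energy above the minimum at the reactant end of the path at ωB97M-V/def2-TZVP//B3LYP-D3(BJ)/def2-SVP in the gas phase that comes to 75.2 kcal/mol. Against this value, the blind forecast of 64.0 kcal/mol for the barrier in electronic energy above the minimum at the reactant end of the path at ωB97M-V/def2-TZVP//B3LYP-D3(BJ)/def2-SVP in the gas phase came out 11.2 kcal/mol too low.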